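Notes to self on the ketene-to-amide shift. Start from the drawing, `C[NH:3][CH2:5][CH:8]=[C:1]=[O:2]`. N3 carries a methyl group and one hydrogen and is bonded to the methylene carbon C5. C5 is bonded to C8, which bears one hydrogen and is the inner end of the ketene unit; C1 is the ketene carbon and carries O2. In the product, `C[NH:3][C:1](=[O:2])[CH:8]=[CH2:5]`, N3 is attached to C1, and C5 has become a terminal methylene end. Reading the two drawings against each other: N3-C1 forms, C5-N3 breaks, C8-C1 drops to a single bond, and C5-C8 rises to a double bond. The methylamino group therefore moves from one end of the three-carbon chain to the other, and no hydrogen moves with it.

At the saddle point the reacting atoms form a ring of four atoms: N3, C5, C8 and C1. The saddle point and the minima on both sides of it were optimised at B3LYP-D3(BJ)/def2-SVP; every other level below is a single point on those geometries.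

Questions to keep open while reading on. How high is the barrier at the geometry's own level? How far does the value move when the level changes? Which way does each move go?

Convention before any value: unless something else is named, an energy here is an electronic energy at B3LYP-D3(BJ)/def2-SVP in the gas phase, and a barrier is counted from the minimum at the reactant end of the path.

Barriers come next, going through the levels by name, and the barrier in electronic energy above the minimum at the reactant end of the path in the gas phase, always with the saddle point and the minima on both sides as optimised at B3LYP-D3(BJ)/def2-SVP, comes to 35.0 kcal/mol at B3LYP-D3(BJ)/def2-SVP, 35.4 kcal/mol at B3LYP/def2-SVP, 39.6 kcal/mol at M06-2X/def2-TZVP and 38.1 kcal/mol at ωB97M-V/def2-TZVP.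

Reaction energies, in the same order of levels. The geometry's own level yields a reaction energy of -24.5 kcal/mol in electronic energy between the minima at the two ends of the path at B3LYP-D3(BJ)/def2-SVP in the gas phase. Leaving out the dispersion term, the result is a reaction energy of -24.7 kcal/mol in electronic energy between the minima at the two ends of the path at B3LYP/def2-SVP//B3LYP-D3(BJ)/def2-SVP in the gas phase. The next single point comes out as a reaction energy of -22.3 kcal/mol in electronic energy between the minima at the two ends of the path at M06-2X/def2-TZVP//B3LYP-D3(BJ)/def2-SVP in the gas phase. The remaining one has a reaction energy of -22.5 kcal/mol in electronic energy between the minima at the two ends of the path at ωB97M-V/def2-TZVP//B3LYP-D3(BJ)/def2-SVP in the gas phase.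

Now the shifts of the barrier against the geometry's own level. On the dispersion term, at B3LYP-D3(BJ)/def2-SVP, in electronic energy, the D3(BJ) dispersion term moves the barrier, counted from the minimum at the reactant end of the path, by 0.4 kcal/mol, which counts as about the same. Then, set against B3LYP-D3(BJ)/def2-SVP, M06-2X/def2-TZVP//B3LYP-D3(BJ)/def2-SVP raises the barrier, counted from the minimum at the reactant end of the path, by 4.6 kcal/mol, both in electronic energy in the gas phase. To finish the list, set against B3LYP-D3(BJ)/def2-SVP, ωB97M-V/def2-TZVP//B3LYP-D3(BJ)/def2-SVP raises the barrier, counted from the minimum at the reactant end of the path, by 3.0 kcal/mol, both in electronic energy in the gas phase.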